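`N#CC[N:4]=[N+:2]=[N-:5].N#C[C:6](C#N)=[CH2:3]>>N#CC[N:4]1[N:2]=[N:5][CH2:3][C:6]1(C#N)C#N`

`Fc1cccc([N:4]=[N+:2]=[N-:5])c1.N#C[C:6](C#N)=[CH2:3]>>N#C[C:6]1(C#N)[N:4](c2cccc(F)c2)[N:2]=[N:5][CH2:3]1`

Each of the two reactions drawn here, read from left to right, is a 1,3-dipolar cycloaddition of an azide to an alkene.

The single change between the two structures is the group on N4: the cyanomethyl member carries a cyanomethyl group there, the 3-fluorophenyl member a 3-fluorophenyl group. Each azide is a chain of three nitrogen atoms, N4, N2 and N5, with N4 bonded to the group, N2 in the middle bearing the formal positive charge and N5 at the end bearing the formal negative charge. The alkene is the same molecule in both members: a carbon-carbon double bond, C6-C3, whose C6 carries two cyano groups and whose C3 is a terminal methylene carbon. In both reactions two bonds form, N4-C6 and N5-C3, and none of the drawn bonds breaks. C6-C3 drops to a single bond, and N4-N2 drops to a single bond; N2 and N5 are drawn double-bonded on both sides of the arrow. The changed group sits directly on a reacting atom, N4, which gains a bond to C6. In the cyanomethyl member N4 holds a methylene carbon that bears the cyano group; in the 3-fluorophenyl member N4 holds a carbon of the benzene ring, and the fluorine stands meta to that carbon. Each product is a five-membered ring, a triazoline, running N4, N2, N5, C3, C6 and back to N4, with the group on N4, two cyano groups on C6 and two hydrogens on C3.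

One set of geometries, from the gas phase, serves both media; no lower barrier is named where the two lie within 1.0 kcal/mol; a barrier means, for both members, the height above the separated molecules; the kind of energy and the level stay the same throughout: electronic energy, at B3LYP-D3(BJ)/def2-SVP.

For the cyanomethyl member the barrier in the gas phase is 13.2 kcal/mol, for the 3-fluorophenyl member it is 11.2 kcal/mol, a gap of 2.0 kcal/mol with the 3-fluorophenyl member as the lower.

In a conductor-like polarizable continuum model of acetonitrile the calculation gives 14.6 kcal/mol for the cyanomethyl member and 12.1 kcal/mol for the 3-fluorophenyl member; between the two lies a gap of 2.5 kcal/mol, the 3-fluorophenyl member being the lower.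

The cyanomethyl member's barrier moves by +1.4 kcal/mol from the gas phase to the conductor-like model of acetonitrile, the 3-fluorophenyl member's by +0.9 kcal/mol; the gap between the two, counted as the 3-fluorophenyl member's barrier less the cyanomethyl member's, changes from -2.0 kcal/mol to -2.5 kcal/mol, by 0.5 kcal/mol.

Taking the counted pairs of the class together, 490 pairs of 505 reactions, the sizes of the moves have these medians: 1.4 kcal/mol for a barrier, 0.5 kcal/mol for a gap; for eight of ten gaps the move is 1.1 kcal/mol or less; among the 278 pairs with a called gap in the gas phase the order is the same in the conductor-like model of acetonitrile for 228, the other way round for none and too close to call for 50; this pair is among those counted.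

Should a further pair of this class come up, take the gap in the gas phase as the estimate of the gap in the conductor-like model of acetonitrile, usually to within 1.1 kcal/mol; a barrier by itself moves by 1.4 kcal/mol in the median, at least twice as far as a gap (0.5 kcal/mol); these numbers are on the change of medium alone, not on how true the continuum model is.

The gap of this pair moves by 0.5 kcal/mol, which lies within the 1.1 kcal/mol of eight in ten; the order of the two holds, with the 3-fluorophenyl member the lower in the gas phase as in the conductor-like model of acetonitrile.

How often such an estimate holds was counted on some computed cases of the class; for further cases it may hold less often.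

Outside that comparison, on the same geometries, the more reliable ωB97M-V/def2-TZVP gives gas-phase barriers of 19.4 kcal/mol for the cyanomethyl member and 18.3 kcal/mol for the 3-fluorophenyl member.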